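In `O=c1o[cH:3][cH:8][cH:5][cH:4]1.CO[CH:6]=[CH2:1]>>CO[C@@H:6]1[C@@H:3]2OC(=O)[C@@H:4]([CH:5]=[CH:8]2)[CH2:1]1`, the six-membered ring of the pyrone holds one ring oxygen and one carbonyl carbon. C3 is bonded to the ring oxygen, C4 is bonded to the carbonyl carbon, and C8 and C5 lie between them. In the alkene, C6 bears the methoxy group and C1 is the methylene end. The step drawn here, read from left to right, is a Diels-Alder reaction of a 2-pyrone with an alkene. Two bonds form, C4-C1 and C3-C6; C1-C6 drops to a single bond and C5-C8 rises to a double bond.

From these structures alone, the four ring carbons should act as one conjugated unit. The forecaster expected one concerted event through a single transition state, with the path running in one stage. The forecaster argued that the ester group would draw density out of the ring and leave C4 the most electrophilic end, but that ranking is mistaken: the carbonyl group on C4 makes the far end, C3, the more electrophilic one. The methoxy group on C6 should push density onto C1 and make it the nucleophilic end. The forecaster concluded that C4-C1 would change before C3-C6. The forecaster reasoned that the ring would be reluctant to give up its delocalization. It judged that the alkene would be only moderately activated and that no charged activation would help. The transition state should be central, with the forming bonds neither very long nor nearly complete.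

What follows is electronic energy at B3LYP-D3(BJ)/def2-SVP in the gas phase, with each barrier counted from the complex of the two partners, wherever nothing else is named. Bond orders are Wiberg bond orders in the IAO basis. The two bonds to watch are C4-C1 and C3-C6: at 1% of the stretch of the path in which the bonds change, the electronic energy at B3LYP-D3(BJ)/def2-SVP in the gas phase is 11.7 kcal/mol above the complex of the two partners, with C4-C1 at 2.62 Å (bond order 0.06), C3-C6 at 2.63 Å (0.05).

Where does the transition state lie? The transition state lies at 50% of the stretch of the path in which the bonds change. The blind forecast that the transition state would be central holds: judged by how far the bond changes have come at the transition state, 44% on average (under 40% early, over 60% late), the transition state is central; the per cent of the stretch says where it lies on the way, which is another measure. The atoms to look at there are again C4, C1, C3 and C6: at 50% of the stretch of the path in which the bonds change, the electronic energy at B3LYP-D3(BJ)/def2-SVP in the gas phase is 28.5 kcal/mol above the complex of the two partners, with C4-C1 at 2.13 Å (bond order 0.45), C3-C6 at 2.17 Å (0.39).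

For the height of this saddle point, the calculation gives a 31.3 kcal/mol barrier in electronic energy above the complex of the two partners at ωB97M-V/def2-TZVP//B3LYP-D3(BJ)/def2-SVP in the gas phase. Beside it stands a 28.5 kcal/mol barrier in electronic energy above the complex of the two partners at B3LYP-D3(BJ)/def2-SVP in the gas phase. The blind forecast of 22.0 kcal/mol for the barrier in electronic energy above the complex of the two partners at B3LYP-D3(BJ)/def2-SVP in the gas phase lies 6.5 kcal/mol under the calculated value.

Do C4-C1 and C3-C6 change together or one after the other? The blind forecast that C4-C1 would change before C3-C6 along the path does not hold: along the path C4-C1 and C3-C6 change together. For the two new bonds, C4-C1 has made half of its change by 52% of the stretch of the path in which the bonds change, and C3-C6 has made half of its change by 56% of that stretch. Over its length, the blind forecast that the path would run in one stage holds: the path has a single stage.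

The path goes on beyond the point at 50% of the stretch of the path in which the bonds change: the energy there is still 40.6 kcal/mol above the minimum at the product end of the path. The step has a reaction energy of -12.1 kcal/mol in electronic energy between the minima at the two ends of the path at B3LYP-D3(BJ)/def2-SVP in the gas phase.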